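`CC[C@]1(C(=O)OC)C[C@H:9]2[C:7](=O)[O:8][C@@H:6]1[CH:1]=[CH:2]2`

Two bonds have to break, C9-C7 and C6-O8, in this step: `CC[C@]1(C(=O)OC)C[C@H:9]2[C:7](=O)[O:8][C@@H:6]1[CH:1]=[CH:2]2>>O=[C:7]=[O:8].CC[C@]1(C(=O)OC)C[CH:9]=[CH:2][CH:1]=[CH:6]1`. I see no bond drawn between atoms that were apart. I start with the reactant. C7 is the carbonyl carbon of a lactone bridge, and O8 is the ring oxygen of that bridge. The bridge spans C9 and C6. The carbon ring it spans has six atoms. C1 and C2 carry the double bond of that ring. The ethyl group and the methyl ester group stand on the ring carbon next to C6.

Now the product side. The bridge leaves as carbon dioxide, and O8-C7 rises to a double bond. C9-C2 rises to a double bond. C1-C6 rises to a double bond. C2-C1 drops to a single bond. The ethyl and ester groups stay where they were.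

As drawn, from left to right, this step is a retro-Diels-Alder loss of carbon dioxide from the bicyclic adduct of a 2-pyrone and an alkene.

I have three questions. How high is the saddle point of this step? From which minimum do I count it? How far does the number move when the geometries stay and the level changes?

The level is ωB97M-V/def2-TZVP//B3LYP-D3(BJ)/def2-SVP in the gas phase and the energies are given in electronic energy, unless something else is named; a barrier is counted from the reactant at its lowest located minimum.

I begin there. The saddle point stands at a barrier of 39.6 kcal/mol in electronic energy above the reactant at its lowest located minimum at ωB97M-V/def2-TZVP//B3LYP-D3(BJ)/def2-SVP in the gas phase.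

Next, the starting point. The minimum at the reactant end of the path is a zero of its own. From there I get a barrier of 37.0 kcal/mol in electronic energy above the minimum at the reactant end of the path at ωB97M-V/def2-TZVP//B3LYP-D3(BJ)/def2-SVP in the gas phase.

Now the level. I keep all three structures and change only the energy evaluation. With the saddle point and the minima on both sides kept as optimised at B3LYP-D3(BJ)/def2-SVP, the barrier in electronic energy above the reactant at its lowest located minimum in the gas phase comes to 32.3 kcal/mol at B3LYP-D3(BJ)/def2-SVP, 40.1 kcal/mol at M06-2X/def2-TZVP, 36.1 kcal/mol at PBE0-D3(BJ)/def2-TZVP, 36.9 kcal/mol at ωB97X-D/6-311+G(d,p) and 39.6 kcal/mol at ωB97M-V/def2-TZVP.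

I take the shifts one at a time, each against the level of the geometry. In electronic energy in the gas phase, the change from B3LYP-D3(BJ)/def2-SVP to PBE0-D3(BJ)/def2-TZVP//B3LYP-D3(BJ)/def2-SVP raises the barrier, counted from the reactant at its lowest located minimum, by 3.8 kcal/mol. Next, in electronic energy in the gas phase, the change from B3LYP-D3(BJ)/def2-SVP to ωB97X-D/6-311+G(d,p)//B3LYP-D3(BJ)/def2-SVP raises the barrier, counted from the reactant at its lowest located minimum, by 4.6 kcal/mol. Finally, in electronic energy in the gas phase, the change from B3LYP-D3(BJ)/def2-SVP to M06-2X/def2-TZVP//B3LYP-D3(BJ)/def2-SVP raises the barrier, counted from the reactant at its lowest located minimum, by 7.8 kcal/mol.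

Where does the step lead? I get a reaction energy in electronic energy between the minima at the two ends of the path at B3LYP-D3(BJ)/def2-SVP in the gas phase that comes to -11.3 kcal/mol. I end on a reaction energy in electronic energy between the minima at the two ends of the path at ωB97M-V/def2-TZVP//B3LYP-D3(BJ)/def2-SVP in the gas phase that comes to -8.0 kcal/mol.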